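What sits on the reacting atoms, before anything is computed? In the azide `C=C[N:7]=[N+:3]=[N-:2]` a vinyl group stands on N7, while N2 at the far end carries no substituent. In the enol ether `CCO[C:9]1=[CH:1]CCC1` the double bond joins C9 and C1 within a five-membered ring; C9 bears the ethoxy group, and C1 bears a hydrogen.

Which bonds have to form? Each nitrogen end must meet one carbon of the double bond, and there are two ways to pair them. On the ethoxy-bearing carbon at terminal nitrogen path, `C=C[N:7]=[N+:3]=[N-:2].CCO[C:9]1=[CH:1]CCC1>>C=C[N:7]1[N:3]=[N:2][C@:9]2(OCC)CCC[C@H:1]12`, N7-C1 and N2-C9 form. On the ethoxy-bearing carbon at substituted nitrogen path, `C=C[N:7]=[N+:3]=[N-:2].CCO[C:9]1=[CH:1]CCC1>>C=C[N:7]1[N:3]=[N:2][C@@H:1]2CCC[C@:9]12OCC`, N7-C9 and N2-C1 form. On both paths C1-C9 drops to a single bond, N7-N3 drops to a single bond, and the reacting atoms close a ring of five atoms.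

What could be said from the structures alone? The forecaster reasoned that the ethoxy group on C9 would push electron density onto C1. It reasoned that N2 would be the electron-accepting end of the azide. The forecaster expected that the transition state would be stabilized most where the carbon richest in electron density met the most accepting nitrogen. It thought that the oxygen lone pair of the ethoxy group would help C9 in the pairing of N2 with C1. The other pairing should get no help from the ethoxy group. The forecaster expected that the path joining N2 to C1 and N7 to C9 would have the lower barrier. The forecaster guessed a size for the gap as well.

The setting, unless another is named: electronic energy, ωB97M-V/def2-TZVP//B3LYP-D3(BJ)/def2-SVP, the gas phase, with a barrier measured from the separated molecules. On the barriers, the blind forecast that the ethoxy-bearing carbon at substituted nitrogen path would have the lower barrier holds: the barrier in electronic energy above the separated molecules at ωB97M-V/def2-TZVP//B3LYP-D3(BJ)/def2-SVP in the gas phase on the ethoxy-bearing carbon at terminal nitrogen path, 23.5 kcal/mol, is higher than that on the ethoxy-bearing carbon at substituted nitrogen path, 19.1 kcal/mol. The blind forecast of 3.5 kcal/mol for the gap by which the ethoxy-bearing carbon at substituted nitrogen path would lie below the other, both barriers taken in electronic energy above the separated molecules at ωB97M-V/def2-TZVP//B3LYP-D3(BJ)/def2-SVP in the gas phase, came out 0.9 kcal/mol too small, which counts as a hit.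

Two barriers leave the saddle points themselves unseen, and a sceptic wants to look at them. Charges are IAO charges and bond orders are Wiberg bond orders in the IAO basis, at B3LYP-D3(BJ)/def2-SVP. How far have the new bonds come at each saddle point? In the calculation, N7-C1 has made 32% of its change in bond order at the transition state of the ethoxy-bearing carbon at terminal nitrogen path, and N2-C9 has made 32% of its change in bond order. On the other pairing, N7-C9 has made 22% of its change in bond order at the transition state of the ethoxy-bearing carbon at substituted nitrogen path, and N2-C1 has made 41% of its change in bond order. N2-C1 is further along than N7-C9 at the transition state of the ethoxy-bearing carbon at substituted nitrogen path. Where on the path do these saddle points stand? The transition state is early in both paths.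

What separates the two paths in energy? Set side by side, the barrier in electronic energy above the separated molecules at ωB97M-V/def2-TZVP//B3LYP-D3(BJ)/def2-SVP in the gas phase of the ethoxy-bearing carbon at terminal nitrogen path lies 4.4 kcal/mol above that of the ethoxy-bearing carbon at substituted nitrogen path. The ethoxy-bearing carbon at substituted nitrogen path is favoured over the ethoxy-bearing carbon at terminal nitrogen path, of the paths computed. Does the ordering hang on the level of theory? Computed on the geometries' own level, the barrier in electronic energy above the separated molecules at B3LYP-D3(BJ)/def2-SVP in the gas phase on the ethoxy-bearing carbon at substituted nitrogen path, 11.2 kcal/mol, is lower than that on the ethoxy-bearing carbon at terminal nitrogen path, 16.0 kcal/mol. And what of the two products? The reaction energy in electronic energy between the separate, relaxed molecules of the two sides at ωB97M-V/def2-TZVP//B3LYP-D3(BJ)/def2-SVP in the gas phase on the ethoxy-bearing carbon at terminal nitrogen path, -35.6 kcal/mol, is higher than that on the ethoxy-bearing carbon at substituted nitrogen path, -36.8 kcal/mol.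

What do the two nitrogen ends carry at the saddle points? The charge on N2 at the transition state of the ethoxy-bearing carbon at terminal nitrogen path, -0.20 e, is more negative than that at the transition state of the ethoxy-bearing carbon at substituted nitrogen path, -0.17 e. The charge on N7 at the transition state of the ethoxy-bearing carbon at terminal nitrogen path, -0.18 e, is more positive than that at the transition state of the ethoxy-bearing carbon at substituted nitrogen path, -0.24 e. Does the charge on N7 at the transition state go along with the barrier here?

In this pair the lower barrier in electronic energy above the separated molecules at ωB97M-V/def2-TZVP//B3LYP-D3(BJ)/def2-SVP in the gas phase goes with the more negative charge on N7 at the transition state.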